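Student: What happens at the atoms of this step, and how far can its numbers guide me on a further one?

Tutor: Start with the groups in the drawing: `C[c:10]1[n:9][n:3][cH:8][n:4][n:6]1.CC(C)[C:7]#[CH:11]>>CC(C)[C:7]1=[CH:11][C@@:10]2(C)[N:9]=[N:3][C@@H:8]1[N:4]=[N:6]2`. C10 carries a methyl group and C8 carries a hydrogen; on the other molecule, C7 carries an isopropyl group and C11 carries a hydrogen. The step drawn here, read from left to right, is a Diels-Alder reaction of an azine with an alkyne. The azine, `C[c:10]1[n:9][n:3][cH:8][n:4][n:6]1`, is a six-membered ring of four nitrogens and two carbons, with N9 and N3 between C10 and C8 on one side, N6 and N4 on the other. The alkyne, `[CH:11]#[C:7]C(C)C`, has its triple bond at the end of the chain, between C7 and C11. The product, `CC(C)[C:7]1=[CH:11][C@:10]2(C)[N:6]=[N:4][C@H:8]1[N:3]=[N:9]2`, is bicyclic: C10 and C8 are the bridgeheads, linked by three bridges of two atoms each, C11 and C7, N9 and N3, N6 and N4. Two bonds are new on the product side: C10-C11 forms, joining the methyl-bearing ring carbon to the hydrogen-bearing alkyne carbon, and C8-C7 forms, joining the hydrogen-bearing ring carbon to the isopropyl-bearing alkyne carbon. No bond is gone. C11-C7 drops to a double bond. N9-N3 rises to a double bond, and N6-N4 rises to a double bond. C10-N9, C10-N6, N3-C8 and N4-C8 each drop to a single bond. Electronic energies in the gas phase are used throughout; reaction energies are differences between the separate, relaxed molecules of the two sides; the geometries come from B3LYP-D3(BJ)/def2-SVP and stay the same at both levels. The reaction energy of this step is -40.5 kcal/mol at B3LYP-D3(BJ)/def2-SVP, -35.2 kcal/mol at B3LYP-D3(BJ)/def2-TZVP; that is a shift of +5.3 kcal/mol. Among the 182 steps counted for this class, the median shift is +5.2 kcal/mol and eight of ten fall between +4.1 kcal/mol and +6.1 kcal/mol; this step is among those counted and lies inside that span. With a further step of this class in hand, its reaction energy at B3LYP-D3(BJ)/def2-SVP plus 5.2 kcal/mol stands for the one at B3LYP-D3(BJ)/def2-TZVP, usually to within 1.1 kcal/mol, that span's farthest reach from its median; what the margin covers is the shift's spread among the counted steps, not the error of either level. On this step: -40.5 kcal/mol plus 5.2 kcal/mol gives -35.3 kcal/mol; the calculation at B3LYP-D3(BJ)/def2-TZVP has -35.2 kcal/mol, a gap of 0.1 kcal/mol, inside the margin; taken over unchanged, the value at B3LYP-D3(BJ)/def2-SVP would lie 5.3 kcal/mol from the one at B3LYP-D3(BJ)/def2-TZVP.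

How often such an estimate holds was counted on some computed cases of the class; for further cases it may hold less often.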